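The case is this structure: `Cc1c[cH:4][c:6](-[c:7]2[c:1]3n(cn[n:5]3)c(NCc3c(F)ccc4c3CCO4)n[cH:3]2)[c:10]([CH3:2])n1`. The walk begins at the far end of the drawing, at a benzene ring that carries a fluorine and shares an edge with a five-membered ring holding an oxygen atom. A methylene group leaves that benzene ring beside the fluorine and leads to an amine nitrogen. This nitrogen is attached to the carbon between the ring nitrogens of a pyrimidine ring, which is fused to a triazole ring holding N5. Across the pyrimidine ring stands C7, and C7 is bonded to C6 of a dimethylpyridine ring. The moving part is the bond C7-C6. The motion is the passage of two linked aromatic rings through a common plane. Next to the axis, C3 bears a hydrogen, C1 belongs to a fused ring, C4 bears a hydrogen and C10 bears a methyl group. Both geometries and energies come from OrbMol v2, which is a neural network potential.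

The forecaster, shown only the drawing and the motion, saw a single real neighbour of any size at the bond, the methyl group on C10, with the other neighbours all small. It reasoned that this methyl group could not lie in the plane of the other ring, and that the rings would rest well twisted at the start, though a little less than in a plain methylbiaryl, as the bridgehead side stood open and offered a weak attraction between H4 and N5. In the flat form it considered, it took the main cost to be the press of the methyl hydrogens, H2 among them, against H3, a contact that would stretch the bond and splay the angles. It judged H4, facing the bridgehead and N5 on the other side, to be mild and perhaps slightly stabilising, as the electron-poor ring polarised H4 favourably. It also counted some conjugation regained across the electron-poor rings, and a methyl group able to rotate and straddle H3 with its hydrogens. Together these reasons led it to a barrier typical of a biaryl with a single methyl group beside the axis, trimmed a little by the friendly contact.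

The calculation followed the passage the forecast had named. In the flat form C1 lines up with C4, and C3 with C10. A second flat form, C1 beside C10, was left out. At the transition state the angle between the two ring planes comes to 0°; it is about 45° before the turn and about 45° after the turn. The forecast of 55° for the twist at the start was about 10° too wide. The dihedral angle C1-C7-C6-C10 is 180° in the transition structure. At the transition state C7-C6 reads 1.49 Å; it is 1.48 Å before the turn and 1.48 Å after the turn. The angle C3-C7-C6 goes from 124° through 125° at the saddle point to 124°. The contacts run as follows. Where C1 passes C4, the nearest approach is N5···H4 at 2.05 Å. Where C3 passes C10, the nearest approach is H3···H2 at 1.97 Å. Counting starts at the first minimum, in gas-phase electronic energy, if nothing else is said. The turn carries a 5.1 kcal/mol barrier in electronic energy. One starting conformer underlies the barrier. The forecast of 6.5 kcal/mol for the barrier in electronic energy came out 1.4 kcal/mol too high. With thermal terms included, the passage requires a free energy barrier of 6.5 kcal/mol at 298 K (Grimme's treatment of low modes). The end minus the start comes to 0.2 kcal/mol in electronic energy, and the two count as level. The potential was built to copy ωB97M-V/def2-TZVPD. In free energy at 298 K, the end minus the start is 0.1 kcal/mol.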